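The question is how high the barrier of this step is and how that number depends on the level of theory and the medium. In the reaction as drawn, `C[CH:1]=[N+:7]=[N-:8].CS[C:3](C)=[CH2:5]>>CS[C@:3]1(C)[N:8]=[N:7][C@@H:1](C)[CH2:5]1`, C1 of the diazo unit carries a methyl group and a hydrogen, C3 of the alkene carries a methyl group and a methylthio group, and C5 is a methylene end. Two bonds form, C1-C5 and N8-C3. C1-N7 drops to a single bond, and C5-C3 drops to a single bond. The product carries a five-membered ring with a nitrogen-nitrogen double bond in it. The step drawn here, read from left to right, is a 1,3-dipolar cycloaddition of a diazo compound to an alkene.

The forecaster judged the alkene to be electron-rich, and it reasoned that the frontier-orbital match with a nucleophilic dipole would be imperfect. The methyl group on C1 was thought to add a little cost and to help the orbital interaction, so the two effects should roughly cancel. The forecaster concluded that the barrier would not be very low. The forecaster reasoned that two pi bonds would be traded for two sigma bonds and that the diazo unit would lose its charge-separated character. The step should be strongly exothermic, and the quaternary centre at C3 should trim the gain somewhat.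

The answer needs a stated convention: the level is ωB97M-V/def2-TZVP//B3LYP-D3(BJ)/def2-SVP in the gas phase, the energies are given in electronic energy and a barrier is counted from the separated molecules, unless something else is named. For this step the calculation gives a barrier that comes to 14.0 kcal/mol in electronic energy above the separated molecules at ωB97M-V/def2-TZVP//B3LYP-D3(BJ)/def2-SVP in the gas phase. The blind forecast of 13.0 kcal/mol for the barrier in electronic energy above the separated molecules at ωB97M-V/def2-TZVP//B3LYP-D3(BJ)/def2-SVP in the gas phase came out 1.0 kcal/mol too low, which counts as a hit.

The geometries stay fixed across the levels, and the reference for each shift is the level at which they were optimised. With the saddle point and the minima on both sides kept as optimised at B3LYP-D3(BJ)/def2-SVP, the barrier in electronic energy above the separated molecules in the gas phase comes to 10.0 kcal/mol at B3LYP-D3(BJ)/def2-SVP, 12.5 kcal/mol at B3LYP-D3(BJ)/def2-TZVP, 12.7 kcal/mol at M06-2X/6-311+G(d,p), 11.5 kcal/mol at PBE0-D3(BJ)/def2-TZVP and 14.0 kcal/mol at ωB97M-V/def2-TZVP. Staying with the same functional, in electronic energy in the gas phase, the change from B3LYP-D3(BJ)/def2-SVP to B3LYP-D3(BJ)/def2-TZVP//B3LYP-D3(BJ)/def2-SVP raises the barrier, counted from the separated molecules, by 2.5 kcal/mol. Changing functional and basis set, in electronic energy in the gas phase, the change from B3LYP-D3(BJ)/def2-SVP to M06-2X/6-311+G(d,p)//B3LYP-D3(BJ)/def2-SVP raises the barrier, counted from the separated molecules, by 2.7 kcal/mol. With a third combination, in electronic energy in the gas phase, the change from B3LYP-D3(BJ)/def2-SVP to PBE0-D3(BJ)/def2-TZVP//B3LYP-D3(BJ)/def2-SVP raises the barrier, counted from the separated molecules, by 1.5 kcal/mol.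

Continuum treatments of the surroundings come next. First, at B3LYP-D3(BJ)/def2-SVP, in electronic energy, the SMD (solvation model based on density) continuum model of acetonitrile in place of the gas phase moves the barrier, counted from the separated molecules, by 0.2 kcal/mol: the two values count as about the same. Second, at B3LYP-D3(BJ)/def2-SVP, in electronic energy, a conductor-like polarizable continuum model of toluene in place of the gas phase moves the barrier, counted from the separated molecules, by 0.6 kcal/mol: the two values count as about the same. Third, at B3LYP-D3(BJ)/def2-SVP, in electronic energy, the SMD (solvation model based on density) continuum model of toluene in place of the gas phase moves the barrier, counted from the separated molecules, by 0.1 kcal/mol: the two values count as about the same.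

What remains is where the step leads, the ring of the product. The step has a reaction energy of -42.7 kcal/mol in electronic energy between the separate, relaxed molecules of the two sides at ωB97M-V/def2-TZVP//B3LYP-D3(BJ)/def2-SVP in the gas phase. The blind forecast of -37.0 kcal/mol for the reaction energy in electronic energy between the separate, relaxed molecules of the two sides at ωB97M-V/def2-TZVP//B3LYP-D3(BJ)/def2-SVP in the gas phase came out 5.7 kcal/mol too high. The path has a reaction energy of -38.4 kcal/mol in electronic energy between the minima at the two ends of the path at ωB97M-V/def2-TZVP//B3LYP-D3(BJ)/def2-SVP in the gas phase. The same path shows a reaction energy of -30.5 kcal/mol in electronic energy between the minima at the two ends of the path at B3LYP-D3(BJ)/def2-SVP in the gas phase.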